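`C[N-:4][N+:3]#[C:7]C(F)(F)F.CCC[CH:6]=[CH2:2]`

Look at the ring of five atoms in which everything happens: C7, N3 and N4 from one molecule, C6 and C2 from the other. The three-atom partner is `C[N-:4][N+:3]#[C:7]C(F)(F)F`. In it C7 carries the trifluoromethyl group, N3 bears the formal positive charge, and N4 bears the formal negative charge and a methyl group. The two-atom partner is `CCC[CH:6]=[CH2:2]`, a terminal alkene. C2 is its methylene end, and C6 holds the propyl chain. The product is `CCC[C@H:6]1[N:4](C)[N:3]=[C:7](C(F)(F)F)[CH2:2]1`, a ring of five members as drawn.

Which bonds must change? You can read that off the drawings. C7-C2 forms, and N4-C6 forms, so the ring closes at both ends of the alkene. C7-N3 drops to a double bond. C2-C6 drops to a single bond. Notice where the groups end up: the propyl carbon is joined to the methylated nitrogen, and the methylene carbon is joined to the carbon with the trifluoromethyl group.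

What is open, then? Where on the path does the transition state lie? How high is it? How long are the two new bonds there, and what are their bond orders? Do the bond changes come in one stage or in several?

You need two conventions to walk the path. On the counting of bonds, the bond orders are of Wiberg's kind, in the IAO basis. On the energies, energies are given in electronic energy at B3LYP-D3(BJ)/def2-SVP in the gas phase, unless something else is named, and a barrier is counted from the complex of the two partners.

Start at the reactant end and look at the two gaps that have to close, one at C7 and one at N4. The calculation finds that at 1% of the stretch of the path in which the bonds change the electronic energy at B3LYP-D3(BJ)/def2-SVP in the gas phase is 4.1 kcal/mol above the complex of the two partners, with C7-C2 at 2.71 Å (bond order 0.06), N4-C6 at 2.84 Å (0.05).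

Now move on along the path and keep your eyes on the same two distances. Where is the top? As computed, the transition state lies at 30% of the stretch of the path in which the bonds change. Look at the molecule there: at 30% of the stretch of the path in which the bonds change the electronic energy at B3LYP-D3(BJ)/def2-SVP in the gas phase is 6.5 kcal/mol above the complex of the two partners, with C7-C2 at 2.33 Å (bond order 0.23), N4-C6 at 2.57 Å (0.16). How does that position count on the scale of the bond changes? Here judged by how far the bond changes have come, the transition state is early.

What about the two new bonds further along? Each has its own mark on the path. For the carbon-carbon bond, C7-C2 reaches half of its change at 47% of the stretch of the path in which the bonds change. For the nitrogen-carbon bond, N4-C6 reaches half of its change at 58% of that stretch. And how many stages are there? In the calculation, along the path the bonds change in one stage.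

That leaves the height. The path you have just walked has a barrier of 6.5 kcal/mol in electronic energy above the complex of the two partners at B3LYP-D3(BJ)/def2-SVP in the gas phase. On the same geometries, the second level gives a barrier of 9.6 kcal/mol in electronic energy above the complex of the two partners at ωB97M-V/def2-TZVP//B3LYP-D3(BJ)/def2-SVP in the gas phase.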